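A: Take `n1c(-c2ccc(cc2O)C(F)(F)F)[n:3][n:4](-[c:6]2[c:2](F)ccc[cH:5]2)[c:1]1-[c:7]1ccccc1O`, case A. Start at the trifluoromethyl group, cross its phenol ring and step onto the triazole. Walk round that ring past a bare nitrogen and through C1 to N4, where the bond to C6 leaves for a fluorinated benzene ring.

B: Now `O=C(Nc1c[cH:16][c:14]([c:13](F)c1)-[c:11]1[n:15]c2c([n:10]1[OH:12])cc([N+]([O-])=O)cc2)/C=C/c1ccc(F)cc1`, case B. Begin at the fluorophenyl end, pass along the alkene to the amide and enter a fluorinated benzene ring at the carbon holding the amide nitrogen. Past C13 lies C14, whose bond to C11 reaches a benzimidazole with a nitro group on its benzene part.

A: What kind of motion do these two share?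

B: Each shows the passage of two linked aromatic rings through one plane.

A: At the axis, each drawing ties a nitrogen-containing aromatic ring to a fluorinated benzene ring. They part at the inner end: N4-C6 starts from a ring nitrogen, while C11-C14 starts from a ring carbon.

B: Where do the numbers come from?

A: Both geometries and energies are those of the neural network potential OrbMol v2.

B: Let us take case A first. What flanks its axis?

A: Around N4-C6 of case A, N3 is bare, C1 bears an aryl ring, C5 bears a hydrogen and C2 bears a fluorine.

B: Which neighbours meet as the rings turn?

A: In the flat form of case A C1 lines up with C5, and N3 with C2.

B: And the angle along the way?

A: The twist about N4-C6 of case A moves from about 60° through 5° in the transition structure to about 65°.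

B: Which contact marks that passage?

A: Where C1 of case A passes C5, the nearest approach is C7···H5 at 2.30 Å.

B: Does anything else move?

A: A turn about C1-C7 of case A comes with the motion.

B: What was the calculation taught to copy?

A: The potential mimics ωB97M-V in def2-TZVPD.

B: On what scale do we read the energies?

A: The measure is gas-phase electronic energy, from the first minimum.

B: That scale gives a barrier of 7.8 kcal/mol for case A.

A: A single starting conformer stands behind each barrier.

B: The step of case A ends 1.4 kcal/mol above its start.

A: Over to case B. Who stands around its axis?

B: Of the four atoms beside the axis of case B, C13 bears a fluorine, C16 bears a hydrogen, N10 bears a hydroxy group and N15 is bare.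

A: How do they pair up on the way through?

B: At the transition state N10 of case B faces C16 and N15 faces C13.

A: What angles go with that?

B: At the saddle point the twist of one ring against the other of case B comes to 5°; it is about 45° in the first minimum and about 50° in the second minimum.

A: Which atoms come together there?

B: Where N10 of case B passes C16, O12···H16 closes to 2.20 Å at the saddle.

A: And the energy profile?

B: It holds a climb of 2.7 kcal/mol to the saddle point for case B.

A: End minus start of case B comes to 0.8 kcal/mol, and the two count as level.

B: How far did the search go?

A: Each molecule has one located transition state here, and others may exist.

B: Set the two barriers side by side for me.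

A: The barrier of case A is 5.1 kcal/mol higher than that of case B.

B: What limits that comparison?

A: These are different molecules, so a gap in barrier need not come from the axis alone.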